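`C1CC1[CH2:2][C:6](=[O:3])[N-:9][Br:5]`

Let us start with what hangs on the reacting atoms. A cyclopropane ring carries the methylene carbon C2, and C2 sits on the carbonyl carbon C6. C6 also holds the oxygen O3 and the nitrogen N9. N9 bears the formal negative charge and the bromine Br5. Here is the step as we draw it: `C1CC1[CH2:2][C:6](=[O:3])[N-:9][Br:5]>>C1CC1[CH2:2][N:9]=[C:6]=[O:3].[Br-:5]`. As drawn, from left to right, this step is a Hofmann rearrangement of an N-haloamide anion to an isocyanate and a halide ion.

Reading across the two sides, we see that C2-N9 forms, C2-C6 breaks and N9-Br5 breaks. C6-N9 rises to a double bond, and the bromine leaves as a bromide ion.

How high should this climb be? The forecaster pictured the negative charge on N9 pushing electrons into the weak nitrogen-bromine bond. It reasoned that C2 would move with its bonding pair from C6 to N9 as bromide departs. A primary carbon like C2 should migrate adequately, though less readily than a branched or aryl carbon. The forecaster thought the neighbouring cyclopropane ring could stabilise developing positive character at C2. It judged the migration to be accessible with so good a leaving group on an amide anion.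

And how far down should the products lie? The forecaster reasoned that a weak nitrogen-bromine bond would be traded for a stable isocyanate, a strong new carbon-nitrogen bond and a solvated bromide ion. It expected the products to lie well below the reactant.

Before any number, one convention: what follows is electronic energy at ωB97M-V/def2-TZVP on geometries from B3LYP-D3(BJ)/ma-def2-SVP (with p functions on hydrogen) in a conductor-like polarizable continuum model of water wherever nothing else is named, with each barrier counted from the reactant at its lowest located minimum; the geometries were optimised in that medium too. For the saddle point itself, the calculation gives a barrier of 17.7 kcal/mol in electronic energy above the reactant at its lowest located minimum at ωB97M-V/def2-TZVP//B3LYP-D3(BJ)/ma-def2-SVP (with p functions on hydrogen) in a conductor-like polarizable continuum model of water. The blind forecast of 22.0 kcal/mol for the barrier in electronic energy above the reactant at its lowest located minimum at ωB97M-V/def2-TZVP//B3LYP-D3(BJ)/ma-def2-SVP (with p functions on hydrogen) in a conductor-like polarizable continuum model of water was 4.3 kcal/mol too high.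

Now we walk along the kinds of energy, starting from that bare electronic number. Going from electronic energy to electronic energy with zero-point energy at B3LYP-D3(BJ)/ma-def2-SVP (with p functions on hydrogen) in a conductor-like polarizable continuum model of water lowers the barrier, counted from the reactant at its lowest located minimum, by 1.6 kcal/mol. We write that entry as a barrier of 16.1 kcal/mol in electronic energy with zero-point energy above the reactant at its lowest located minimum at ωB97M-V/def2-TZVP//B3LYP-D3(BJ)/ma-def2-SVP (with p functions on hydrogen) in a conductor-like polarizable continuum model of water.

The enthalpy of activation is the heat content of the saddle point minus that of the reactant, with zero-point and thermal energy included in both. Going from electronic energy to enthalpy at B3LYP-D3(BJ)/ma-def2-SVP (with p functions on hydrogen) in a conductor-like polarizable continuum model of water lowers the barrier, counted from the reactant at its lowest located minimum, by 1.3 kcal/mol. Our next entry is a barrier of 16.4 kcal/mol in enthalpy above the reactant at its lowest located minimum at ωB97M-V/def2-TZVP//B3LYP-D3(BJ)/ma-def2-SVP (with p functions on hydrogen) in a conductor-like polarizable continuum model of water.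

Going from electronic energy to free energy (harmonic, 1 atm) at B3LYP-D3(BJ)/ma-def2-SVP (with p functions on hydrogen) in a conductor-like polarizable continuum model of water lowers the barrier, counted from the reactant at its lowest located minimum, by 2.1 kcal/mol. On the board this becomes a barrier of 15.6 kcal/mol in free energy (harmonic, 1 atm) above the reactant at its lowest located minimum at ωB97M-V/def2-TZVP//B3LYP-D3(BJ)/ma-def2-SVP (with p functions on hydrogen) in a conductor-like polarizable continuum model of water. With the low modes treated separately, we write a barrier of 15.6 kcal/mol in free energy (low modes after Grimme, 1 atm) above the reactant at its lowest located minimum at ωB97M-V/def2-TZVP//B3LYP-D3(BJ)/ma-def2-SVP (with p functions on hydrogen) in a conductor-like polarizable continuum model of water. The standard state comes next, and there we have a barrier of 15.6 kcal/mol in free energy (harmonic, 1 M) above the reactant at its lowest located minimum at ωB97M-V/def2-TZVP//B3LYP-D3(BJ)/ma-def2-SVP (with p functions on hydrogen) in a conductor-like polarizable continuum model of water. Both changes at once give a barrier of 15.6 kcal/mol in free energy (low modes after Grimme, 1 M) above the reactant at its lowest located minimum at ωB97M-V/def2-TZVP//B3LYP-D3(BJ)/ma-def2-SVP (with p functions on hydrogen) in a conductor-like polarizable continuum model of water.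

Where does the count begin? Everything so far starts from the reactant at its lowest located minimum. A second starting point is the end of the path itself, and from there we have a barrier of 17.7 kcal/mol in electronic energy above the minimum at the reactant end of the path at ωB97M-V/def2-TZVP//B3LYP-D3(BJ)/ma-def2-SVP (with p functions on hydrogen) in a conductor-like polarizable continuum model of water.

Now to where the step leads. The path has a -40.9 kcal/mol reaction energy in electronic energy between the minima at the two ends of the path at ωB97M-V/def2-TZVP//B3LYP-D3(BJ)/ma-def2-SVP (with p functions on hydrogen) in a conductor-like polarizable continuum model of water. The geometry level gives a -43.3 kcal/mol reaction energy in electronic energy between the minima at the two ends of the path at B3LYP-D3(BJ)/ma-def2-SVP (with p functions on hydrogen) in a conductor-like polarizable continuum model of water. The separated species have a -38.0 kcal/mol reaction energy in electronic energy between the separate, relaxed molecules of the two sides at ωB97M-V/def2-TZVP//B3LYP-D3(BJ)/ma-def2-SVP (with p functions on hydrogen) in a conductor-like polarizable continuum model of water. The blind forecast of -36.0 kcal/mol for the reaction energy in electronic energy between the separate, relaxed molecules of the two sides at ωB97M-V/def2-TZVP//B3LYP-D3(BJ)/ma-def2-SVP (with p functions on hydrogen) in a conductor-like polarizable continuum model of water was 2.0 kcal/mol too high, which counts as a hit.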